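`CO[c:7]1[n:4][n:8][cH:5][n:6][n:1]1.[CH:10]#[CH:2]`

Which bonds have to be made and broken between C7, C5, C10 and C2 in this step: `CO[c:7]1[n:4][n:8][cH:5][n:6][n:1]1.[CH:10]#[CH:2]>>CO[C@:7]12[N:4]=[N:8][C@H:5]([N:6]=[N:1]1)[CH:2]=[CH:10]2`?

As drawn, from left to right, this step is a Diels-Alder reaction of an azine with an alkyne.

Two bonds form, C7-C10 and C5-C2, and no connection between two atoms is broken. The azine is `CO[c:7]1[n:4][n:8][cH:5][n:6][n:1]1`, a six-membered ring of four nitrogen atoms and two carbon atoms. In that ring, N4 and N8 lie on one path from C7 to C5, and N1 and N6 lie on the other. C7 bears the methoxy group and C5 bears a hydrogen atom. The alkyne is `[CH:10]#[CH:2]`, ethyne, whose carbon atoms C10 and C2 each bear a hydrogen atom and are joined by a triple bond. C10 becomes the partner of C7, and C2 becomes the partner of C5. In the drawing, C10-C2 drops to a double bond. N4-N8 rises to a double bond, and N1-N6 rises to a double bond as well. C7-N1, C7-N4, N6-C5 and N8-C5 each drop to a single bond. The product is `CO[C@:7]12[CH:10]=[CH:2][C@H:5]([N:8]=[N:4]1)[N:6]=[N:1]2`, a single bicyclic molecule with C7 and C5 as its bridgeheads, linked by three bridges of two atoms each: N4-N8, N1-N6 and C10-C2. C7 and C5 are drawn as stereocentres in this product.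

A single level serves throughout, B3LYP-D3(BJ)/def2-SVP in the gas phase, for geometries and harmonic frequencies too; each reaction energy is the difference between the separate, relaxed molecules of the two sides: what the product side has, less what the reactant side has; in this class two molecules become one. The correction of this step is +3.3 kcal/mol: its reaction energy is -36.4 kcal/mol in electronic energy and -33.1 kcal/mol with zero-point energy. Every vibration keeps some energy even at absolute zero, its zero-point energy, and the correction is the change of that energy; where two molecules join, part of their translation and rotation turns into new vibrations, which add to the product side's zero-point energy. Across all classes, over 30,156 computed steps in which two molecules become one (none larger than 28 non-hydrogen atoms), the median of the corrections is +4.5 kcal/mol and four in five fall between +3.4 kcal/mol and +5.6 kcal/mol; a step of an unknown class can go by the rule by the count of molecules: add 4.5 kcal/mol to its electronic reaction energy, with a margin of 1.1 kcal/mol. That count is mostly of cycloadditions, though, and a whole class of any kind can lie outside its margin. Counting this class alone, 182 steps give a median correction of +3.5 kcal/mol, four in five between +3.0 kcal/mol and +3.9 kcal/mol; the step told here stands inside that range. The reaction energy with zero-point energy of a further step of this class is estimated as its electronic reaction energy plus 3.5 kcal/mol, the margin being 0.5 kcal/mol, that range's farthest reach from its median, which covers at least four in five of the counted steps; such a margin covers the correction alone and says nothing of how accurate either reaction energy is. For this step the estimate by the count of molecules is -31.9 kcal/mol, the computed value -33.1 kcal/mol: 1.2 kcal/mol away, outside the count's margin of 1.1 kcal/mol. Worked with the class's median, -36.4 kcal/mol plus 3.5 kcal/mol comes to -32.9 kcal/mol, which lies 0.2 kcal/mol from the computed -33.1 kcal/mol, inside the class's margin of 0.5 kcal/mol; here the class's rule comes nearer.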